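The forecaster thought of an insertion into a saturated carbon-hydrogen bond on seeing what we have on the board: `CN/[N:3]=[NH+:8]\[CH2-:9].C[CH:2](C)C>>CN[NH:3][NH:8][CH2:9][C:2](C)(C)C`. Partner A is `[CH2-:9]/[NH+:8]=[N:3]\NC`, which bears N3, N8 and C9, and partner B is `C[CH:2](C)C`, which bears C2 and H2.

Let us read the drawing slowly before we do anything else. N3 carries the methylamino group and is double-bonded to N8. N8 bears one hydrogen and the formal positive charge. C9 is a methylene end with the formal negative charge. On the other side of the board, C2 is a tertiary carbon bound to three methyl groups and to H2. Comparing the two sides of the arrow, we see that C2-C9 is a new bond, N3-H2 is a new bond, and C2-H2 is lost. That makes two bonds that form and one that breaks. At the transition state the reacting atoms C2, H2, N3, N8 and C9 make up a ring of five atoms.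

Now we follow the forecaster's reasoning. The forecaster reasoned that a bond neither acidic nor hydridic would offer little driving force for the transfer to N3. It also expected C9 to meet a tertiary carbon already carrying three methyl groups. The forecaster thought that delocalization over the nitrogen chain would lower the reactivity of partner A. It expected all of this to push the barrier up. The forecaster argued that turning a charge-separated molecule into a neutral one should release energy and pull the transition state toward the reactant side. The forecaster pictured H2 between C2 and N3 with the carbon-carbon bond still long. The forecaster judged that the hydrogen motion and the carbon-carbon closure would balance in a central transition state.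

Let us leave the reasoning there and go through the calculation one item at a time, beginning with the height of the pass. We need one convention on the board for that: barriers are counted from the complex of the two partners; unless something else is named they are given in electronic energy, in the gas phase, at M06-2X/def2-TZVP//B3LYP-D3(BJ)/def2-SVP. One figure to note is a 46.4 kcal/mol barrier in electronic energy above the separated molecules at B3LYP-D3(BJ)/def2-SVP in the gas phase. The figure we care about here is a 54.2 kcal/mol barrier in electronic energy above the complex of the two partners at M06-2X/def2-TZVP//B3LYP-D3(BJ)/def2-SVP in the gas phase. The blind forecast of 40.0 kcal/mol for the barrier in electronic energy above the complex of the two partners at M06-2X/def2-TZVP//B3LYP-D3(BJ)/def2-SVP in the gas phase came out 14.2 kcal/mol too low. For the step as a whole, the calculation has a -22.3 kcal/mol reaction energy in electronic energy between the minima at the two ends of the path at M06-2X/def2-TZVP//B3LYP-D3(BJ)/def2-SVP in the gas phase.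

What does it cost to bend the two partners into this arrangement? The electronic distortion energy of partner B at B3LYP-D3(BJ)/def2-SVP in the gas phase, 46.7 kcal/mol, is larger than that of partner A, 33.9 kcal/mol. Against that cost stands an electronic interaction energy of -34.3 kcal/mol between the two distorted partners at the transition state at B3LYP-D3(BJ)/def2-SVP in the gas phase. Now the frontier orbitals, since the board has room for them. The gap from the HOMO of partner A to the LUMO of partner B at B3LYP-D3(BJ)/def2-SVP, 5.9 eV, is smaller than the gap from the HOMO of partner B to the LUMO of partner A at B3LYP-D3(BJ)/def2-SVP, 8.7 eV.

Next we walk along the changing bonds, one at a time, and start with the bond that breaks. Here we write down a C2-H2 distance of 1.11 Å at the reactant end of the path and then a C2-H2 distance of 1.55 Å at the transition state. The forecast of 1.38 Å for C2-H2 came out 0.17 Å too short. Now we cross over to the nitrogen that receives the hydrogen, where the optimised structure has an N3-H2 distance of 1.18 Å, and next to it we write an N3-H2 distance of 1.02 Å at the product end of the path. The blind forecast of 1.30 Å for N3-H2 at the transition state came out 0.12 Å too long. The carbon-carbon contact shows a C2-C9 distance of 2.63 Å and then a C2-C9 distance of 1.56 Å at the product end of the path.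

What moves as the system crosses the top? The saddle point carries a single imaginary frequency of 806i cm-1. Of the stretching of the three forming and breaking bonds in the imaginary mode, C2-H2 makes up 58%, and of the stretching of the three forming and breaking bonds in the imaginary mode, N3-H2 makes up 41%. Of the stretching of the three forming and breaking bonds in the imaginary mode, C2-C9 makes up 1%. Along the path the bonds change in one stage.

We need one definition on the board here: by bond order is meant the Wiberg bond order in the IAO basis, by charge the IAO charge, at B3LYP-D3(BJ)/def2-SVP. How far has each bond come? The bond order of N3-H2 at the transition state, 0.59, is larger than that of C2-C9, 0.35. The breaking bond stands at a bond order of 0.33 for C2-H2 at the transition state. C2-H2 has made 64% of its change in bond order, and N3-H2 has made 65% of its change in bond order. C2-C9 has made 37% of its change in bond order. The three forming and breaking bonds have made 55% of their change in bond order on average, and the calculation adds a synchronicity of 0.83 at the transition state. As to the look of the transition state, the blind forecast that the transition state would be central holds: the transition state is central.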